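On seeing `COC(=O)[N-:9]/[N+:6](C)=[N:8]/C.Cl[C:7]#[CH:1]>>COC(=O)[N:9]1[N:6](C)[N:8](C)[CH:1]=[C:7]1Cl`, the forecaster thought of how different the two ends of the nitrogen chain are. The step drawn here, read from left to right, is a 1,3-dipolar cycloaddition of an azimine to an alkyne. Partner A is `C/[N:8]=[N+:6](\C)[N-:9]C(=O)OC`, which bears N6, N8 and N9, and partner B is `[CH:1]#[C:7]Cl`, which bears C1 and C7.

Which atoms meet? The chain runs N9, N6, N8. N9 carries the ester group and the formal negative charge, N6 carries a methyl group and the formal positive charge, and N8 carries a methyl group. On the alkyne, C7 bears the chlorine and C1 bears the hydrogen. Two bonds form, N8-C1 and N9-C7, the N6-N8 double bond drops to a single bond, and the product is a ring of five atoms with C1 and C7 joined by a double bond.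

Which end should attack? The forecaster reasoned that N9 would be the more nucleophilic end, since it carries the negative charge tempered by the ester group. It reasoned that the chlorine would draw electron density from C7 and make that carbon the more electrophilic end of the alkyne. The forecaster concluded that N9 should pair with C7 and that N8-C1 would lag behind. It expected N9-C7 to be the shorter of the two new bonds at the saddle point. It expected N8-C1 to be the longer one, more a closing of the ring than a directed attack.

How high should the barrier be, and where should the saddle point lie? The forecaster judged the azimine reactive and the alkyne electronically activated. It reasoned that the forming bonds would stabilize the separated charges, and it put a figure on the barrier from that. It expected the alkyne to stay close to linear and the transition state to be central, midway along the path.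

What does the path look like? The path has a single stage. The saddle point on it has a single imaginary frequency of 372i cm-1. Of the stretching of the two forming bonds in the imaginary mode, N8-C1 makes up 48%, and of the stretching of the two forming bonds in the imaginary mode, N9-C7 makes up 52%.

Now the distances at that saddle point. The optimised structure has N8-C1 at 2.11 Å at the transition state. The forecast of 2.40 Å for N8-C1 came out 0.29 Å too long. The other new bond comes in with N9-C7 at 2.29 Å. The forecast of 2.05 Å for N9-C7 came out 0.24 Å too short. On the product side the ring closes with N8-C1 at 1.40 Å at the product end of the path and N9-C7 at 1.44 Å.

How far have the bonds come at this point? The bond orders are of Wiberg's kind, in the IAO basis and the charges are IAO charges, at B3LYP-D3(BJ)/def2-SVP. The saddle point carries an N8-C1 bond order of 0.34 at the transition state and an N9-C7 bond order of 0.25. In the same structure the chain carries an N8-N6 bond order of 1.36 and an N6-N9 bond order of 1.26, and the alkyne carries a C1-C7 bond order of 2.46. N8-C1 has made 29% of its change in bond order, and N9-C7 has made 25% of its change in bond order. The two forming bonds have made 27% of their change in bond order on average. The two new bonds show a synchronicity of 0.93 at the transition state. At the transition state, N8-C1 and N9-C7 are about equally far along. The blind forecast that the transition state would be central does not hold: the transition state is early.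

Which pair of frontier orbitals stands nearer in energy? The gap from the HOMO of partner B to the LUMO of partner A at B3LYP-D3(BJ)/def2-SVP, 5.9 eV, is smaller than the gap from the HOMO of partner A to the LUMO of partner B at B3LYP-D3(BJ)/def2-SVP, 7.3 eV. Partner A has given up 0.05 e of charge at the transition state, and partner B has taken up 0.05 e of charge at the transition state.

What does the climb cost? The level is ωB97M-V/def2-TZVP//B3LYP-D3(BJ)/def2-SVP in the gas phase and the energies are given in enthalpy, unless something else is named; a barrier is counted from the complex of the two partners. For the whole step the calculation has a reaction energy in enthalpy between the minima at the two ends of the path at ωB97M-V/def2-TZVP//B3LYP-D3(BJ)/def2-SVP in the gas phase that comes to -51.4 kcal/mol. At the saddle point, the electronic distortion energy of partner B at B3LYP-D3(BJ)/def2-SVP in the gas phase, 11.5 kcal/mol, is larger than that of partner A, 8.5 kcal/mol. The 8.5 kcal/mol of electronic energy to distort partner A, the 11.5 kcal/mol of electronic energy to distort partner B and the electronic interaction energy of -12.9 kcal/mol between them add up to the barrier of 7.1 kcal/mol in electronic energy above the separated molecules at B3LYP-D3(BJ)/def2-SVP in the gas phase. The climb from the complex is a barrier in enthalpy above the complex of the two partners at ωB97M-V/def2-TZVP//B3LYP-D3(BJ)/def2-SVP in the gas phase that comes to 15.8 kcal/mol. The blind forecast of 17.0 kcal/mol for the barrier in enthalpy above the complex of the two partners at ωB97M-V/def2-TZVP//B3LYP-D3(BJ)/def2-SVP in the gas phase came out 1.2 kcal/mol too high, which counts as a hit.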